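`CC(=O)OC[C:7](COC(C)=O)=[C:4]=O.FC(F)(F)[C:6]#[CH:1]>>CC(=O)OC[C:7]1(COC(C)=O)[C:4](=O)[CH:1]=[C:6]1C(F)(F)F`

`O=[C:4]=[C:7](F)F.FC(F)(F)[C:6]#[CH:1]>>O=[C:4]1[C:7](F)(F)[C:6](C(F)(F)F)=[CH:1]1`

Each of the two reactions drawn here, read from left to right, is a [2+2] cycloaddition of a ketene with an alkyne to a cyclobutenone.

The single change between the two is the group on C7 of the ketene. In the acetoxymethyl member C7 carries two acetoxymethyl groups, each tied to C7 through its methylene carbon, so the ester oxygen stands one atom out from C7. In the fluoro member C7 carries two fluorine atoms directly. The rest of the ketene is the same in both: C7 is double-bonded to C4, and C4 is double-bonded to oxygen. The partner is the same terminal alkyne in both reactions, with hydrogen on C1 and a trifluoromethyl group on C6.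

Two bonds form in each reaction: C7-C6 and C4-C1. No bond breaks outright. C7-C4 drops to a single bond, and C1-C6 drops from a triple bond to a double bond. The changed group therefore sits directly on an atom that gains a bond, and the trifluoromethyl group sits on the carbon at the far end of that new bond.

Each product is a cyclobutenone, a four-membered carbon ring holding one ketone and one carbon-carbon double bond. In it C4 is the ketone carbon, C1 and C6 are the alkene carbons, and C7 is the saturated ring carbon between C4 and C6. That ring carbon holds two acetoxymethyl groups in the product of the acetoxymethyl member and two fluorine atoms in the product of the fluoro member.

Gaps of 1.0 kcal/mol or less are left uncalled; either member's barrier starts from the separated molecules; one set of geometries, from B3LYP-D3(BJ)/def2-SVP, serves both kinds of energy, and the harmonic frequencies come from there too; every barrier below is computed at B3LYP-D3(BJ)/def2-SVP in the gas phase; the free energies are for 298.15 K, each molecule taken as an ideal gas at 1 atm; from two separated molecules a barrier in free energy also counts the free motion that is lost when the two move as one at the saddle point, which the electronic energy leaves out.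

In electronic energy the calculation gives 22.8 kcal/mol for the acetoxymethyl member and 8.3 kcal/mol for the fluoro member; the gap is 14.5 kcal/mol, and the lower barrier is the fluoro member's.

The acetoxymethyl member comes to a barrier of 37.5 kcal/mol in free energy, the fluoro member to one of 19.1 kcal/mol; the gap is 18.4 kcal/mol, and the lower barrier is the fluoro member's.

Between electronic energy and free energy the two barriers move by +14.7 kcal/mol (the acetoxymethyl member) and +10.8 kcal/mol (the fluoro member); with its sign, as the fluoro member's barrier less the acetoxymethyl member's, the gap reads -14.5 kcal/mol and then -18.4 kcal/mol: a move of 3.9 kcal/mol.

Over 66 counted pairs, made of 59 reactions of this class, 11.6 kcal/mol is the median size of a barrier's move and 1.0 kcal/mol that of a gap's; eight of ten gaps move by 1.9 kcal/mol or less; where the gap is called in electronic energy, in 57 pairs, the order holds in free energy in 51, turns in none and is too close to call in 6; this pair is among those counted.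

When a further pair of the class is taken up, the gap in electronic energy carries over to free energy as it is, within 1.9 kcal/mol in eight cases of ten; a single barrier is another matter: its median move, 11.6 kcal/mol, is at least twice the gap's, 1.0 kcal/mol; how true the harmonic treatment is lies outside these numbers.

The gap of this pair moves by 3.9 kcal/mol, which lies beyond the 1.9 kcal/mol that covers eight cases of ten; and the order stands: the lower barrier is the fluoro member's in electronic energy and in free energy.

How often such an estimate holds was counted on some computed cases of the class; for further cases it may hold less often.

Outside that comparison, on the same geometries, the more reliable ωB97M-V/def2-TZVP gives electronic barriers of 32.8 kcal/mol for the acetoxymethyl member and 13.8 kcal/mol for the fluoro member.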